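Bonds to account for in `Fc1cc(F)cc([C:2]2=[CH:5][C@@H:4]3[CH:10]=[CH:3][C@H:1]2[CH2:8][CH2:6]3)c1>>Fc1cc(F)cc(-[c:2]2[cH:5][cH:4][cH:10][cH:3][cH:1]2)c1.[CH2:8]=[CH2:6]`: C4-C6 and C1-C8 break.

As drawn, from left to right, this step is a retro-Diels-Alder loss of an alkene from a bicyclooctadiene to an arene.

Left side first, for my own notes. The reactant is a bicyclic core carrying one aryl group. C1 and C4 are the two bridgeheads, each with one hydrogen, and three bridges of two carbons join them. One bridge is C2 and C5, double bonded to each other, with C2 on C1 and C5 on C4. The second is C3 and C10, also double bonded, with C3 on C1 and C10 on C4. The third is the saturated pair C8 and C6, two methylene carbons, with C8 on C1 and C6 on C4. Any two bridges close a six-membered ring with C1 and C4. The aryl group is a phenyl ring with two fluorines, both meta to its link, and it is bonded to C2, the neighbour of C1.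

Right side: two molecules, and no bond between atoms that were unbonded on the left. One molecule is ethene, made of C8 and C6, where C8-C6 rises to a double bond. The other is a biphenyl with both fluorines on one ring. Its fluorine-free ring runs C2, C5, C4, C10, C3, C1 and back to C2, and C2 is the carbon linking the two rings. C4-C5, C4-C10, C2-C1 and C1-C3, single on the left, gain double-bond character in that ring. C5-C2 and C3-C10, double on the left, are arene ring bonds on the right.

One set of geometries, optimised at B3LYP-D3(BJ)/def2-SVP, serves both levels; the comparison is of electronic energies in the gas phase; reaction energies are differences between the separate, relaxed molecules of the two sides.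

The reaction energy of this step is -1.2 kcal/mol at M06-2X/def2-TZVP, 1.7 kcal/mol at ωB97M-V/def2-TZVP; that is a shift of +2.9 kcal/mol; the two levels give the reaction energy opposite signs.

For this class (149 counted steps), the median shift is +3.3 kcal/mol and eight of ten fall between +2.9 kcal/mol and +3.8 kcal/mol; this step, one of those counted, lies at the lower end of that span.

For a further step in this class, add 3.3 kcal/mol to its reaction energy at M06-2X/def2-TZVP to estimate the one at ωB97M-V/def2-TZVP, give or take 0.5 kcal/mol, as far as that span reaches from the median; what the margin covers is the shift's spread among the counted steps, not the error of either level.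

On this step: -1.2 kcal/mol plus 3.3 kcal/mol gives 2.1 kcal/mol; the value computed at ωB97M-V/def2-TZVP is 1.7 kcal/mol, 0.4 kcal/mol away, inside the margin.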